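Let us begin with what the forecaster could see, and what not. It had the two drawn structures, the list of bonds that change, the method and the question. It had no energy, no distance and no bond order from any calculation. We put the same thing on the board: the reactant `[H]/[N:1]=[C:4](/N)N[N:3](N)[CH:5]=C` and the product `C=[CH:5][NH:1][C:4]1(N)N[N:3]1N`.

We read the drawing together. In the reactant the vinyl carbon C5 sits on N3, and N3 also carries an amino group. N3 is joined through an NH nitrogen to C4, and C4 carries an amino group and the imine nitrogen N1. In the product C5 sits on N1, and C4, the NH nitrogen and N3 make a ring of three atoms. So N3-C4 forms, C5-N1 forms, and N3-C5 breaks. The reacting atoms N1, C4, N3 and C5 close a ring of four atoms at the transition state.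

Now the forecast. The forecaster reasoned that the vinyl carbon should be shared between its old nitrogen and its new one while the small ring closes. It thought that the imine would be given up and that the vinyl group would have to turn out of conjugation with the lone pair on its nitrogen. The forecaster judged the small ring costly to build, and it expected the amino groups to help the carbon of the ring closure without removing that cost. From a costly product and a heavy reshuffling of bonds the forecaster inferred that the transition state should be late. It therefore expected the new ring bond to be close to finished and the old bond to the vinyl carbon to be stretched beyond bonding distance. For the barrier it expected a value typical of three-bond reorganisations that build small rings.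

We turn to the optimised saddle point, and we start with the geometry. The ring-closing contact appears as an N3-C4 distance of 1.55 Å at the transition state, against an N3-C4 distance of 1.44 Å at the product end of the path. The blind forecast of 1.80 Å for N3-C4 at the transition state is 0.25 Å longer than the calculated value. For the bond that lets the vinyl group go, we find an N3-C5 distance of 1.56 Å, set beside an N3-C5 distance of 1.40 Å at the reactant end of the path. On that distance, the blind forecast of 2.05 Å for N3-C5 at the transition state is 0.49 Å longer than the calculated value. The third bond comes in through a comparison: C5-N1 at the transition state, 1.74 Å, is longer than N3-C5, 1.56 Å.

Next we ask how far each bond has come. One convention before that: charges are IAO charges and bond orders are Wiberg bond orders in the IAO basis, at B3LYP-D3(BJ)/def2-SVP. For the ring closure, N3-C4 has made 73% of its change in bond order at the transition state, and for the migration terminus, C5-N1 has made 54% of its change in bond order. For the departing bond, N3-C5 has made 30% of its change in bond order. Across them, on average the three forming and breaking bonds stand at 52% of their change in bond order. As to where the saddle point lies on the path, the blind forecast that the transition state would be late does not hold: the transition state is central.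

What moves at the top of the path? The saddle point has a single imaginary frequency of 443i cm-1, and C5-N1 makes up 68% of the stretching of the three forming and breaking bonds in the imaginary mode.

That leaves the height. Our convention for energies: barriers are counted from the minimum at the reactant end of the path; unless something else is named they are given in electronic energy, in the gas phase, at ωB97M-V/def2-TZVP//B3LYP-D3(BJ)/def2-SVP. The calculation gives a barrier in electronic energy above the minimum at the reactant end of the path at ωB97M-V/def2-TZVP//B3LYP-D3(BJ)/def2-SVP in the gas phase that comes to 90.5 kcal/mol. With this number on the board, the blind forecast of 52.0 kcal/mol for the barrier in electronic energy above the minimum at the reactant end of the path at ωB97M-V/def2-TZVP//B3LYP-D3(BJ)/def2-SVP in the gas phase lies 38.5 kcal/mol under the calculated value.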